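`Cl[C:4]([CH:5]=[CH2:7])=[CH2:1].O=C[C:9](Cl)=[CH2:2]`

Two new carbon-carbon bonds have to be made here: C7-C2 forms and C1-C9 forms, and nothing breaks outright. The rest is a shift of double bonds: C4-C1 drops to a single bond, C7-C5 drops to a single bond, C2-C9 drops to a single bond, and C5-C4 rises to a double bond. Whole reaction, labels on, for reference: `Cl[C:4]([CH:5]=[CH2:7])=[CH2:1].O=C[C:9](Cl)=[CH2:2]>>O=C[C@:9]1(Cl)[CH2:1][C:4](Cl)=[CH:5][CH2:7][CH2:2]1`.

The diene is `Cl[C:4]([CH:5]=[CH2:7])=[CH2:1]`. Its four-carbon chain runs C1, C4, C5, C7. C1 and C7 are the two methylene ends, where the new bonds land. C4 is an inner carbon and carries a chlorine, right next to the reacting end C1. C5, the other inner carbon, carries one hydrogen, and it is the neighbour of the reacting end C7.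

The dienophile is `O=C[C:9](Cl)=[CH2:2]`. Its alkene has two very different ends. C2 is a bare methylene. C9 carries two groups, a chlorine and a formyl group, so the aldehyde carbon is attached directly to a reacting atom.

Note on the path taken: the transition state of this step is endo, with the formyl group s-cis to the C2-C9 double bond and the reacting atoms in a ring of six atoms.

The product is `O=C[C@@:9]1(Cl)[CH2:2][CH2:7][CH:5]=[C:4](Cl)[CH2:1]1`, a cyclohexene. Going round its six-membered carbon ring: C9, C1, C4, C5, C7, C2, and back to C9. The diene's chlorine stays on C4, now an alkene carbon of the ring, with C5 as its alkene partner. C9 keeps its chlorine and its formyl group and is now a ring carbon with four different groups on it, drawn with one definite configuration. C1 is the ring methylene between C9 and C4, so one carbon separates the two chlorine-bearing ring atoms. C7 and C2 are the two adjacent ring methylenes on the other side.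

For this reaction's class there is a card, counted over 43 reactions that we computed ourselves; as drawn, each is a Diels-Alder reaction, and each has a path that joins its two ends; all of them are computed here along the path that puts the dienophile's carbonyl, cyano or nitro group endo (under the diene, towards its two inner carbons) and places the carbon that bears it 1,3 to the diene's substituted carbon on the new ring, and pair a 2-substituted open-chain diene with a 1,1-disubstituted alkene. Energies are electronic energies at ωB97M-V/def2-TZVP//B3LYP-D3(BJ)/def2-SVP in the gas phase; a barrier counts from the separated molecules. The card's barriers have a median of 16.9 kcal/mol; eight of ten lie between 14.4 kcal/mol and 19.2 kcal/mol. As an estimate for a member left out, the median of the others has a mean absolute error of 1.6 kcal/mol; for 63% of the members it lies within two kcal/mol. Left out in its turn, this reaction is given 17.0 kcal/mol. The calculation gives a barrier of 16.6 kcal/mol. Among the card's barriers this one lies inside the span that holds eight of ten. The estimate came out 0.4 kcal/mol too high, a miss smaller than the card's mean error of 1.6 kcal/mol. At the saddle point, for C7-C2 eight of ten of the card's reactions have 1.98 Å to 2.11 Å, the card estimates 2.04 Å, and the calculation gives 2.02 Å; for C1-C9 eight of ten of the card's reactions have 2.44 Å to 2.68 Å, the card estimates 2.54 Å, and the calculation gives 2.62 Å. By how far its bonds have changed, this is an early transition state.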